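`CC/[CH:1]=[N+:8](/C)[CH2-:7].COC[C:2]#[CH:9]`

Five atoms make the ring I have to watch: C1, N8, C7, C9 and C2. I write the reaction down: `CC/[CH:1]=[N+:8](/C)[CH2-:7].COC[C:2]#[CH:9]>>CC[C@H:1]1[N:8](C)[CH2:7][CH:9]=[C:2]1COC`. The step drawn here, read from left to right, is a 1,3-dipolar cycloaddition of an azomethine ylide to an alkyne.

I take the left side atom by atom. N8 carries the formal positive charge and a methyl group. C1 is double-bonded to N8 and bears an ethyl group and one hydrogen. C7 is a methylene end with the formal negative charge, and it hangs on N8. So the chain C1, N8, C7 holds three of my five atoms.

Now the other partner. C2 and C9 share a triple bond. C9 bears a hydrogen. C2 bears a methylene, and that methylene leads to an oxygen with a methyl group on it. These two carbons are the other two atoms of my ring.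

Now the right side. I walk round the ring: C1, N8, C7, C9, C2, and back to C1. Two bonds form: C1-C2 and C7-C9. C1-N8 drops to a single bond. C2-C9 stands as a double bond in the ring as drawn. N8 and C7 carry no formal charge on this side. That settles the bookkeeping.

I fix my terms for the numbers. Here the level is B3LYP-D3(BJ)/def2-SVP in the gas phase, energies are told in electronic energy and a barrier is measured from the complex of the two partners, save where something else is named. The charges are IAO charges and the bond orders are of Wiberg's kind, in the IAO basis.

I walk the path from the reactant end. Where does the transition state lie? The transition state is reached at 23% of the stretch of the path in which the bonds change.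

I look at C1-C2 and C7-C9 at that point: how long are they, and what is the energy there? Once 23% of the stretch of the path in which the bonds change lies behind, the electronic energy at B3LYP-D3(BJ)/def2-SVP in the gas phase has come to 2.5 kcal/mol above the complex of the two partners; C1-C2 measures 2.55 Å (bond order 0.18), C7-C9 measures 2.50 Å (0.21).

How high is the barrier? The calculation gives a barrier that comes to 2.5 kcal/mol above the complex of the two partners, in electronic energy at B3LYP-D3(BJ)/def2-SVP in the gas phase. Beside it I set a barrier that comes to 3.7 kcal/mol above the complex of the two partners, in electronic energy at ωB97M-V/def2-TZVP//B3LYP-D3(BJ)/def2-SVP in the gas phase.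

How far have the two forming bonds come at the transition state? The two forming bonds have made 17% of their change in bond order at the transition state, on average: by that measure (under 40% early, over 60% late) it is early; where it lies on the way, in per cent of the stretch, is another measure. The path has a single stage.

Next I look at C1 and C2 again, and at C7 and C9. Once 73% of the stretch of the path in which the bonds change lies behind, the electronic energy at B3LYP-D3(BJ)/def2-SVP in the gas phase has come to 33.2 kcal/mol below the complex of the two partners; C1-C2 measures 1.95 Å (bond order 0.76), C7-C9 measures 1.80 Å (0.86).

The path goes on beyond the point at 73% of that stretch: the energy there is still 46.1 kcal/mol above the minimum at the product end of the path. For the whole step I get a reaction energy of -79.3 kcal/mol between the minima at the two ends of the path, in electronic energy at B3LYP-D3(BJ)/def2-SVP in the gas phase.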